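Of the two new bonds in this step, which one moves first along the path?

Note to self, start from the drawing: `Clc1ccccc1C[C:3]#[CH:4].C[BH:5]C>>C[B:5](C)[C:3](Cc1ccccc1Cl)=[CH2:4]`.

As drawn, from left to right, this step is a hydroboration of an alkyne by a free monomeric borane, boron and hydrogen adding to one side over four centres.

Partner A is `[CH:4]#[C:3]Cc1ccccc1Cl`, which bears C3 and C4, and partner B is `C[BH:5]C`, which bears B5 and H5.

Reading the structures: C3 is the inner alkyne carbon and carries the methylene link to the chlorinated benzene ring, while C4 is the terminal carbon with its own hydrogen. B5 carries two methyl groups and H5. Two bonds form, C3-B5 and C4-H5, and one breaks, B5-H5. C3-C4 drops to a double bond. H5 travels from boron to C4, so the question is how the work on these bonds is shared out at the saddle point. Does boron reach C3 while H5 is still held on B5?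

Start with the geometry. The optimised structure has lengths of 1.78 Å for C3-B5 and 1.84 Å for C4-H5 and 1.25 Å for B5-H5 at the transition state. For comparison, partner B starts out with B5-H5 at 1.21 Å at the reactant end of the path. On the other side stand C3-B5 at 1.57 Å at the product end of the path and C4-H5 at 1.09 Å.

Next, bond orders. The charges are IAO charges and the bond orders are of Wiberg's kind, in the IAO basis, at B3LYP-D3(BJ)/def2-SVP. How far has each bond come? C3-B5 has made 49% of its change in bond order at the transition state, and C4-H5 has made 13% of its change in bond order. B5-H5 has made 21% of its change in bond order. In raw numbers for the two new bonds, the bond order of C3-B5 at the transition state, 0.53, is larger than that of C4-H5, 0.13. For the bond that breaks, at the transition state, B5-H5 is less advanced than C3-B5. And the sequence? Along the path C3-B5 changes before C4-H5. Where between the two sides does this point lie? The three forming and breaking bonds have made 28% of their change in bond order on average at the transition state, and the transition state is early. Is there a pause along the way, a second stage? The path has a single stage.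

Which partner gives electrons? Partner A has given up 0.23 e of charge at the transition state, and partner B has taken up 0.23 e of charge at the transition state. Now boron itself: the path has B5 with a charge of 0.20 e at the reactant end of the path and B5 with a charge of 0.02 e at the transition state.

Time for energies. The level is B3LYP-D3(BJ)/def2-TZVP//B3LYP-D3(BJ)/def2-SVP in the gas phase, the energies are given in electronic energy and a barrier is counted from the separated molecules, unless something else is named. What does it cost to bend each partner into shape? The electronic distortion energy of partner A at B3LYP-D3(BJ)/def2-SVP in the gas phase, 7.6 kcal/mol, is smaller than that of partner B, 19.1 kcal/mol. For the contact itself, the calculation has an electronic interaction energy of -26.1 kcal/mol between the two distorted partners at the transition state at B3LYP-D3(BJ)/def2-SVP in the gas phase.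

How high is the barrier? The climb comes out as a 4.8 kcal/mol barrier in electronic energy above the separated molecules at B3LYP-D3(BJ)/def2-TZVP//B3LYP-D3(BJ)/def2-SVP in the gas phase. Where does the step end? It finishes with a reaction energy that comes to -48.6 kcal/mol in electronic energy between the separate, relaxed molecules of the two sides at B3LYP-D3(BJ)/def2-TZVP//B3LYP-D3(BJ)/def2-SVP in the gas phase.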